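`Fc1ccccc1[C:5]#[N+:9][S-:6].CO[CH:2]=[CH2:8]`

Bonds to make: C5-C8 and S6-C2, in `Fc1ccccc1[C:5]#[N+:9][S-:6].CO[CH:2]=[CH2:8]>>CO[C@@H:2]1[S:6][N:9]=[C:5](c2ccccc2F)[CH2:8]1`. As drawn, from left to right, this step is a 1,3-dipolar cycloaddition of a nitrile sulfide to an alkene. C5-C8 and S6-C2 are the only new bonds in the drawing, and no bond is drawn as broken outright. Two of the old bonds do change as drawn: C5-N9 stands triple on the left and double on the right, and C8-C2 drops to a single bond.

Now the left side, atom by atom. In the nitrile sulfide, C5 carries the fluorophenyl ring and is joined to N9, and N9 is joined to S6, a chain of three atoms with a formal plus charge on N9 and a formal minus charge on S6. In the alkene, C2 carries the methoxy group and C8 is the methylene end, with no substituent of its own. So C5 has to find C8 and S6 has to find C2, and those pairings put the methoxy group on the ring carbon next to S6.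

On the right, the atoms C2, S6, N9, C5 and C8 run around the ring in that order, with C8 closing back onto C2. The product holds a five-membered ring. As drawn it carries no formal charges. The two ends are all the drawing gives; the rest has to come from the calculation.

For the energies, barriers are counted from the complex of the two partners; unless something else is named they are given in electronic energy, in the gas phase, at B3LYP-D3(BJ)/def2-SVP. For the bonds, by bond order is meant the Wiberg bond order in the IAO basis, by charge the IAO charge.

The atoms to watch along the path are C5, C8, S6 and C2: 25% into the stretch of the path in which the bonds change, the electronic energy at B3LYP-D3(BJ)/def2-SVP in the gas phase stands at 12.2 kcal/mol above the complex of the two partners; C5-C8 is 2.29 Å long (bond order 0.24), S6-C2 is 3.01 Å long (0.15).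

How high is the climb? The calculation gives a barrier in electronic energy above the complex of the two partners at B3LYP-D3(BJ)/def2-SVP in the gas phase that comes to 12.4 kcal/mol. Beside it stands a barrier in electronic energy above the complex of the two partners at ωB97M-V/def2-TZVP//B3LYP-D3(BJ)/def2-SVP in the gas phase that comes to 15.4 kcal/mol.

Where does the transition state lie? The transition state lies at 29% of the stretch of the path in which the bonds change. Judged by how far the bond changes have come, the transition state is early.

In how many stages do the bonds change? Along the path the bonds change in one stage.

Back to C5-C8 and S6-C2: 100% into the stretch of the path in which the bonds change, the electronic energy at B3LYP-D3(BJ)/def2-SVP in the gas phase stands at 27.1 kcal/mol below the complex of the two partners; C5-C8 is 1.53 Å long (bond order 0.98), S6-C2 is 2.06 Å long (0.83). At 100% of that stretch the path is not yet at its end: the energy there lies 4.7 kcal/mol above the minimum at the product end of the path. The step has a reaction energy of -31.8 kcal/mol in electronic energy between the minima at the two ends of the path at B3LYP-D3(BJ)/def2-SVP in the gas phase. This step's reaction energy is better taken from ωB97M-V/def2-TZVP, which on the same geometries gives -42.3 kcal/mol.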